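In `COC(OC)/[CH:5]=[CH:7]/[C:9](C)=[N+:2]=[N-:8]>>COC(OC)[C@@H:5]1[CH:7]=[C:9](C)[N:2]=[N:8]1`, a dimethoxymethyl group sits on C5, a methyl group sits on C9, and N8 is the free end of the diazo unit. The step drawn here, read from left to right, is a 1,5-electrocyclisation of a vinyldiazo compound to a 3H-pyrazole. On the left stands an open chain, `COC(/[CH:5]=[CH:7]/[C:9](C)=[N+:2]=[N-:8])OC`, with a double bond between C5 and C7, drawn trans, and a single bond between C7 and C9. C9 is double-bonded to N2, and N2 carries a formal plus charge while N8 carries a formal minus charge. On the right stands `COC(OC)[C@@H:5]1[CH:7]=[C:9](C)[N:2]=[N:8]1`, a five-membered ring of three carbons and two nitrogens. The new bond is C5-N8, which joins the two ends of the chain of five atoms. None of the bonds drawn on the left is gone on the right, but several are drawn differently. C5-C7 drops to a single bond. C7-C9 rises to a double bond. C9-N2 drops to a single bond. Both formal charges are gone from the product as drawn. C5 now holds a hydrogen, the dimethoxymethyl group, C7 and N8, and the product is drawn with one configuration at this new stereocentre. The methyl group on C9 now stands on a carbon of the ring's carbon-carbon double bond. Both reaction energies are taken between the reactant and the product, each at its lowest located minimum, the reactant side's energy being taken off the product side's; a single level serves throughout, B3LYP-D3(BJ)/def2-SVP in the gas phase, for geometries and harmonic frequencies too; in this class one molecule becomes another; 298.15 K, every species an ideal gas at 1 atm; the entropy term means minus the temperature times the entropy of the product side less that of the reactant side, so lost entropy shows as a plus. This step's reaction energy is -8.7 kcal/mol in electronic energy and -5.4 kcal/mol in free energy: a correction of +3.3 kcal/mol. This correction is made of +0.3 kcal/mol in zero-point energy and thermal enthalpy and +3.0 kcal/mol in the entropy term. Over all 17,607 computed steps in which one molecule becomes another, whatever their class, none larger than 26 non-hydrogen atoms, the median correction is +0.1 kcal/mol, four in five from -1.6 kcal/mol to +3.1 kcal/mol; for any such step of a class not counted here the rule by the count of molecules lets the electronic reaction energy stand as the estimate; margin 3.0 kcal/mol. Among 99 counted steps of this class the median correction is +1.8 kcal/mol; +1.0 kcal/mol to +2.4 kcal/mol holds four in five; this step's own correction lies over that range. To estimate the reaction energy in free energy of a further step of this class, add 1.8 kcal/mol to its electronic reaction energy and allow a margin of 0.8 kcal/mol (that range's widest reach from the median: at least four in five of the counted corrections are inside that margin); such a margin covers the correction alone and says nothing of how accurate either reaction energy is. Worked on this step, the rule by the count of molecules keeps -8.7 kcal/mol; the calculation has -5.4 kcal/mol; the two lie 3.3 kcal/mol apart, outside the count's margin of 3.0 kcal/mol. Worked with the class's median, -8.7 kcal/mol plus 1.8 kcal/mol comes to -6.9 kcal/mol, which lies 1.5 kcal/mol from the computed -5.4 kcal/mol, outside the class's margin of 0.8 kcal/mol; the nearer estimate is the class's. On the same geometries the more reliable ωB97M-V/def2-TZVP gives this step an electronic reaction energy of -16.1 kcal/mol.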